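`C[C:3](C)=[CH2:6].N#Cc1cccc([C:8](=[O:4])[O:2][OH:5])c1`

In the alkene, C3 carries two methyl groups and a double bond to the methylene carbon C6. In the peracid, the terminal oxygen O5 carries H5 and is bonded to O2. O2 is bonded to C8, which also bears the carbonyl oxygen O4. C8 sits on a benzene ring with a cyano group in the meta position. The reaction as drawn is `C[C:3](C)=[CH2:6].N#Cc1cccc([C:8](=[O:4])[O:2][OH:5])c1>>C[C:3]1(C)[CH2:6][O:5]1.N#Cc1cccc([C:8]([OH:4])=[O:2])c1`. As drawn, from left to right, this step is an epoxidation of an alkene by a peracid (the Prilezhaev reaction). Three bonds form, C6-O5, C3-O5 and H5-O4, and two break, O5-H5 and O5-O2.

From the structures the forecaster reasoned that the two methyl groups on C3 would make the alkene a good nucleophile toward O5. The cyano group was expected to make O5-O2 easier to break, and both effects should lower the barrier. The forecaster reasoned that O5-O2 would stretch first as O5 engaged the double bond, and that H5 would move only once negative charge on the carboxylate side grew strong enough to pull it. The transition state should lie early because the step would be strongly exothermic, with two strong carbon-oxygen bonds forming at the cost of one weak oxygen-oxygen bond and the alkene's π bond. A single barrier was expected, on a path in two stages: oxygen transfer, then proton relocation.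

Unless something else is named, barriers are counted from the complex of the two partners and given in electronic energy, in the gas phase, at B3LYP-D3(BJ)/def2-SVP. Bond orders are Wiberg bond orders in the IAO basis. The atoms to watch are O5 and its partners C6, C3 and O2. The point at 26% of the stretch of the path in which the bonds change has an electronic energy at B3LYP-D3(BJ)/def2-SVP in the gas phase of 14.7 kcal/mol above the complex of the two partners, with 2.16 Å for C6-O5 (bond order 0.24), 2.24 Å for C3-O5 (0.17), 1.69 Å for H5-O4 (0.12), 1.00 Å for O5-H5 (0.74), 1.74 Å for O5-O2 (0.63).

Where does the transition state lie? 34% of the stretch of the path in which the bonds change lies before the transition state. The blind forecast that the transition state would be early holds: the several forming and breaking bonds have made 24% of their change in bond order at the transition state, on average: by that measure (under 40% early, over 60% late) it is early; where it lies on the way, in per cent of the stretch, is another measure. The calculation gives a 23.4 kcal/mol barrier in electronic energy above the complex of the two partners at ωB97M-V/def2-TZVP//B3LYP-D3(BJ)/def2-SVP in the gas phase. The path itself has a 15.3 kcal/mol barrier in electronic energy above the complex of the two partners at B3LYP-D3(BJ)/def2-SVP in the gas phase. The blind forecast of 14.0 kcal/mol for the barrier in electronic energy above the complex of the two partners at B3LYP-D3(BJ)/def2-SVP in the gas phase was 1.3 kcal/mol too low, which counts as a hit.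

Do the bonds at O5 change together or one after the other? O5-O2 reaches half of its change at 38% of the stretch of the path in which the bonds change. O5-H5 reaches half of its change at 87% of that stretch. Concerning the sequence of these two, the blind forecast that O5-O2 would change before O5-H5 along the path holds: along the path O5-H5 lags behind O5-O2. How does H5 move between O5 and O4? Along the path H5-O4 and O5-H5 change together. H5 is the atom to read at the next point, with O5-O2 beside it. The point at 75% of the stretch of the path in which the bonds change has an electronic energy at B3LYP-D3(BJ)/def2-SVP in the gas phase of 3.5 kcal/mol below the complex of the two partners, with 1.64 Å for C6-O5 (bond order 0.79), 1.81 Å for C3-O5 (0.59), 1.53 Å for H5-O4 (0.26), 1.10 Å for O5-H5 (0.59), 2.19 Å for O5-O2 (0.09). From the point at 75% of that stretch the energy has 55.2 kcal/mol yet to fall to the minimum at the product end of the path. The step has a reaction energy that comes to -58.7 kcal/mol in electronic energy between the minima at the two ends of the path at B3LYP-D3(BJ)/def2-SVP in the gas phase.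

And the shape of the path as a whole? The blind forecast that the path would run in two stages does not hold: the path runs in one stage.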